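`C/[C:5](C1OCCO1)=[S+:2]\[O-:1].O=C[CH:3]=[CH2:4]>>C[C@@:5]1(C2OCCO2)[S:2][O:1][CH2:4][C@H:3]1C=O`

`C/[C:5](C1OCCO1)=[S+:2]\[O-:1].C[CH:3]=[CH2:4]>>C[C@@:5]1(C2OCCO2)[S:2][O:1][CH2:4][C@H:3]1C`

Taken from left to right as drawn, the one reaction is a 1,3-dipolar cycloaddition of a sulfine (a thiocarbonyl oxide) to an alkene and so is the other.

The formyl member and the methyl member share one molecule on the left-hand side, the sulfine. In it, C5 is double-bonded to S2 and also carries a methyl group and a dioxolane ring. S2 bears a positive formal charge, and O1, bonded to S2, bears a negative one. Its partner on the left-hand side of each member is an alkene with a double bond between C3 and C4, where C4 is the methylene end. The right-hand side of each member is a single uncharged molecule with a five-membered ring of C5, S2, O1, C4 and C3. This ring has two bonds that the left-hand side does not have: C5-C3 forms, and O1-C4 forms. C5-S2 drops to a single bond, and C3-C4 drops to a single bond. The one group changed from member to member is the substituent on C3: a formyl group in the formyl member and a methyl group in the methyl member. On the left-hand side, this group sits on the alkene carbon C3. On the right-hand side, it sits on the ring carbon C3, which is bonded to C5 and C4. On both sides, it stands directly on an atom whose bonds change.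

The same structures, optimised at B3LYP-D3(BJ)/def2-SVP, are used for both kinds of energy, and the harmonic frequencies come from that level; what is compared throughout is the reaction energy at B3LYP-D3(BJ)/def2-SVP in the gas phase; right-hand side less left-hand side, taken between the separate, relaxed molecules of the two sides: that is either member's reaction energy; a difference of 1.0 kcal/mol or less is too close to call; above that, the lower reaction energy is the more negative or less positive one; the zero-point-corrected energy of a molecule is its electronic energy together with what its harmonic vibrations hold at absolute zero.

The reaction energies in electronic energy are -39.2 kcal/mol (the formyl member) and -42.4 kcal/mol (the methyl member); the methyl member's reaction energy is the lower of the two, by 3.2 kcal/mol.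

For the reaction energy in the zero-point-corrected energy the calculation returns -34.6 kcal/mol for the formyl member and -37.1 kcal/mol for the methyl member; the two differ by 2.5 kcal/mol, with the methyl member the lower.

The methyl member's reaction energy less the formyl member's equals the energy of an exchange on paper, in which the methyl member's reaction runs forwards and the formyl member's backwards.

The step from electronic energy to the zero-point-corrected energy changes the reaction energy of the formyl member by +4.6 kcal/mol and that of the methyl member by +5.3 kcal/mol; that takes the difference from -3.2 kcal/mol to -2.5 kcal/mol: a change of 0.7 kcal/mol.

The count for this class covers 480 pairs built from 376 reactions: 0.2 kcal/mol is the median size of a difference's change, 4.8 kcal/mol that of a reaction energy's shift; in eight pairs out of ten the change is 0.4 kcal/mol or less; of 374 pairs with a lower member in electronic energy, that member is still the lower in the zero-point-corrected energy in 360, the other one in none, and the call is too close in 14; this pair was itself counted.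

If the pair is a new one of this class, the difference in electronic energy serves as the estimate in the zero-point-corrected energy, to within 0.4 kcal/mol eight times out of ten; in 360 of the 374 ranked pairs the lower member stays the same; the 0.2 kcal/mol of a difference compares with 4.8 kcal/mol for a reaction energy on its own: at least double; what is measured is the change of the kind of energy, not the error of the harmonic treatment.

Held against that rule, this pair's difference changes by 0.7 kcal/mol, outside the rule's 0.4 kcal/mol; in electronic energy as in the zero-point-corrected energy, the lower reaction energy belongs to the methyl member.

How often such an estimate holds was counted on some computed cases of the class; for further cases it may hold less often.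

Oxidised sulfur needs a larger basis than def2-SVP. B3LYP-D3(BJ)/def2-SVP puts the electronic reaction energies too low: on the same geometries ωB97M-V/def2-TZVP gives -31.6 kcal/mol for the formyl member and -34.5 kcal/mol for the methyl member.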